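Take the step as drawn: `CC[c:3]1o[cH:7][cH:4][cH:6]1.C1COC([CH:9]=[O:8])O1>>CC[C@:3]12O[C@H:7]([CH:4]=[CH:6]1)[C@H:9](C1OCCO1)[O:8]2`. On the furan ring, C3 carries the ethyl group and the ring oxygen, while C7 carries a hydrogen and that same ring oxygen. In the aldehyde, C9 carries a hydrogen and is joined to a five-membered ring holding two oxygen atoms; O8 is the carbonyl oxygen, doubly bonded to C9. As drawn, from left to right, this step is a hetero-Diels-Alder reaction of a diene with a heterodienophile. Two bonds form, C7-C9 and C3-O8. In the product, C4-C6 rises to a double bond, while C7-C4, C6-C3 and C9-O8 drop to a single bond. At the transition state the reacting atoms make a ring of six atoms, and the arrangement is endo.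

What has to be known before anyone quotes a barrier for this? How high is the saddle point? Counted from where? And how firmly does the figure stand when the method or the surroundings change?

No figure means anything until its convention is named: what follows is electronic energy at ωB97M-V/def2-TZVP on geometries from B3LYP-D3(BJ)/def2-SVP in the gas phase, with each barrier counted from the separated molecules, wherever nothing else is named. On that count the step has a barrier of 15.5 kcal/mol above the separated molecules, in electronic energy at ωB97M-V/def2-TZVP//B3LYP-D3(BJ)/def2-SVP in the gas phase.

What happens once the start of the count moves? The two partners also form a complex at the reactant end of the path, a zero of its own. From that complex the same saddle point has a barrier of 20.7 kcal/mol above the complex of the two partners, in electronic energy at ωB97M-V/def2-TZVP//B3LYP-D3(BJ)/def2-SVP in the gas phase.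

How far apart do the two zeros lie at the level that supplied the geometries? Counted from the complex of the two partners the barrier in electronic energy at B3LYP-D3(BJ)/def2-SVP in the gas phase is 7.3 kcal/mol higher than counted from the separated molecules. Keep basis-set superposition in mind: with a double-zeta basis, partners that sit close use each other's basis functions, so the complex and the saddle point both come out a few kcal/mol too low relative to the separated molecules.

Now hold the structures still and change only the method behind the energy. What does each level give? Level after level on the same structures (the saddle point and the minima on both sides, from B3LYP-D3(BJ)/def2-SVP), the barrier in electronic energy above the separated molecules in the gas phase reads 12.7 kcal/mol at B3LYP-D3(BJ)/def2-SVP, 11.9 kcal/mol at B3LYP-D3(BJ)/6-31G(d), 15.3 kcal/mol at M06-2X/6-311+G(d,p), 14.2 kcal/mol at ωB97X-D/def2-SVP and 15.5 kcal/mol at ωB97M-V/def2-TZVP.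

How far does each move from the level that supplied the geometries? Taking the shifts one at a time, with B3LYP-D3(BJ)/def2-SVP as the reference, B3LYP-D3(BJ)/6-31G(d)//B3LYP-D3(BJ)/def2-SVP moves the barrier, counted from the separated molecules, by no more than 0.8 kcal/mol, in electronic energy in the gas phase: the two values count as about the same. The second comparison runs the same way: with B3LYP-D3(BJ)/def2-SVP as the reference, M06-2X/6-311+G(d,p)//B3LYP-D3(BJ)/def2-SVP gives a barrier, counted from the separated molecules, that is 2.6 kcal/mol higher, in electronic energy in the gas phase. The third closes the set: with B3LYP-D3(BJ)/def2-SVP as the reference, ωB97X-D/def2-SVP//B3LYP-D3(BJ)/def2-SVP gives a barrier, counted from the separated molecules, that is 1.5 kcal/mol higher, in electronic energy in the gas phase.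

One question remains: does a continuum around the structures move the figure? Two solvents and two models make four cases. For the polar pair, at B3LYP-D3(BJ)/def2-SVP, in electronic energy, a conductor-like polarizable continuum model of acetonitrile in place of the gas phase moves the barrier, counted from the separated molecules, by 0.7 kcal/mol: the two values count as about the same; and at B3LYP-D3(BJ)/def2-SVP, in electronic energy, the SMD (solvation model based on density) continuum model of acetonitrile in place of the gas phase moves the barrier, counted from the separated molecules, by 0.9 kcal/mol: the two values count as about the same. For the remaining pair, at B3LYP-D3(BJ)/def2-SVP, in electronic energy, a conductor-like polarizable continuum model of toluene in place of the gas phase moves the barrier, counted from the separated molecules, by 0.4 kcal/mol: the two values count as about the same; and at B3LYP-D3(BJ)/def2-SVP, in electronic energy, the SMD (solvation model based on density) continuum model of toluene in place of the gas phase moves the barrier, counted from the separated molecules, by 0.8 kcal/mol: the two values count as about the same.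

Where does the step lead? The path ends with a 6.1 kcal/mol reaction energy between the minima at the two ends of the path, in electronic energy at B3LYP-D3(BJ)/def2-SVP in the gas phase. The step also carries a 0.6 kcal/mol reaction energy between the minima at the two ends of the path, in electronic energy at ωB97M-V/def2-TZVP//B3LYP-D3(BJ)/def2-SVP in the gas phase.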